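The groups at the reacting atoms can be read from the reaction as drawn: `CC(C)[C@:5](C)([CH3:8])[Se@@:2](C)=[O:1]>>CC(C)[C:5](C)=[CH2:8].C[Se:2][OH:1]`. As drawn, from left to right, this step is a selenoxide syn elimination. The left side holds one molecule, the selenoxide `CC(C)C(C)(C)[Se@@](C)=O`. C5 carries an isopropyl group and a methyl group, and it is also bonded to C8 and Se2. C8 is a methyl carbon, and H8 is one of its three hydrogens. Se2 carries a methyl group of its own and is joined to O1 by a double bond. Se2 is drawn as a stereocentre; C5 has a stereo mark only because the label on C8 sets its two methyl groups apart. The right side holds two molecules: the alkene `[CH2:8]=[C:5](C)C(C)C`, whose methylene end is C8, and `C[Se:2][OH:1]`, a selenium compound with a methyl group and a hydroxyl group on Se2. H8 passes from C8 to O1: H8-C8 breaks and H8-O1 forms. C5-Se2 breaks as well, which places Se2 and O1 in one product and C5 and C8 in the other. C8-C5 rises to a double bond, and Se2-O1 drops to a single bond.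

Only the level of the energy changes: the geometries are those of B3LYP-D3(BJ)/def2-SVP; a reaction energy is the difference between the separate, relaxed molecules of the two sides; electronic energies in the gas phase are used throughout. At M06-2X/def2-TZVP this step's reaction energy is 0.9 kcal/mol; at ωB97M-V/def2-TZVP it is 1.5 kcal/mol; that is a shift of +0.6 kcal/mol. Over 99 counted steps of this class, the median shift is +1.0 kcal/mol and eight of ten fall between +0.6 kcal/mol and +1.4 kcal/mol; this step, one of those counted, lies at the lower end of that span. For a further step of this class, the estimate of the reaction energy at ωB97M-V/def2-TZVP is the value at M06-2X/def2-TZVP plus 1.0 kcal/mol, give or take 0.4 kcal/mol (how far the span above reaches from its median); that margin is on the change of level alone. Applied to this step, the rule turns 0.9 kcal/mol into 1.9 kcal/mol (plus 1.0 kcal/mol); the value computed at ωB97M-V/def2-TZVP is 1.5 kcal/mol, a gap of 0.4 kcal/mol, inside the margin.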